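`[N-:3]=[N+:2]=[O:5].CC(C)O[C:9]1=[CH:8]CCCC1`

The ring in which the bonds change has five atoms: O5, N2 and N3 of `[N-:3]=[N+:2]=[O:5]`, and C9 and C8 of the alkene `CC(C)O[C:9]1=[CH:8]CCCC1`. In its second form the alkene is `N#CC[C:9]1=[CH:8]CCCC1`. The two reactions as drawn are `[N-:3]=[N+:2]=[O:5].CC(C)O[C:9]1=[CH:8]CCCC1>>CC(C)O[C@:9]12CCCC[C@H:8]1[N:3]=[N:2][O:5]2` and `[N-:3]=[N+:2]=[O:5].N#CC[C:9]1=[CH:8]CCCC1>>N#CC[C@@:9]12CCCC[C@@H:8]1[N:3]=[N:2][O:5]2`. Two bonds form, O5-C9 and N3-C8, and these close the ring. C9-C8 drops to a single bond, and so does O5-N2.

What has been changed? Only the group on C9. The isopropoxy group is joined to C9 through its oxygen, and the cyanomethyl group through its methylene carbon. The group therefore sits directly on an atom that takes on a new bond, and one atom away from C8, the other carbon that does so.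

What does this one change do to the barrier? For the energies that now come in, unless the sentence names something else, read every energy as electronic energy at ωB97M-V/def2-TZVP on geometries from B3LYP-D3(BJ)/def2-SVP in the gas phase and every barrier as measured from the separated molecules. In the calculation, from the cyanomethyl member to the isopropoxy member the barrier in electronic energy above the separated molecules at ωB97M-V/def2-TZVP//B3LYP-D3(BJ)/def2-SVP in the gas phase goes down by 2.1 kcal/mol, from 30.2 kcal/mol to 28.1 kcal/mol. For comparison, the barrier in electronic energy above the separated molecules at B3LYP-D3(BJ)/def2-SVP in the gas phase for the cyanomethyl member, 24.7 kcal/mol, is higher than that for the isopropoxy member, 21.5 kcal/mol.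

Next come the transition states, and with them the state of each bond. Throughout, by bond order is meant the Wiberg bond order in the IAO basis, by charge the IAO charge, at B3LYP-D3(BJ)/def2-SVP. The group stands on C9. How far has O5-C9 come in each member? The share of its change in bond order that O5-C9 has made at the transition state of the cyanomethyl member, 34%, is larger than that at the transition state of the isopropoxy member, 24%.

The second new bond ends on C8, at the far side of the alkene carbons from the group. How far has N3-C8 come? The share of its change in bond order that N3-C8 has made at the transition state of the cyanomethyl member, 47%, and that at the transition state of the isopropoxy member, 48%, are about the same.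

Which bond is further along within a single member? For the alkene with the isopropoxy group, the computed structure gives an answer: at the transition state of the isopropoxy member, O5-C9 is less advanced than N3-C8.

Where does each transition state stand on its path? The transition state of the isopropoxy member is early, and the transition state of the cyanomethyl member is central.

Where does the step end, once the ring is closed? The reaction energy in electronic energy between the separate, relaxed molecules of the two sides at ωB97M-V/def2-TZVP//B3LYP-D3(BJ)/def2-SVP in the gas phase for the isopropoxy member, -15.3 kcal/mol, is lower than that for the cyanomethyl member, -13.2 kcal/mol.

What charge sits on the atoms of the ring at the transition state? Take the two ends of the nitrogen-oxygen unit, where the new bonds arrive. The charge on O5 at the transition state of the isopropoxy member, -0.37 e, is more negative than that at the transition state of the cyanomethyl member, -0.31 e, and the charge on N3 at the transition state of the isopropoxy member, -0.20 e, is more negative than that at the transition state of the cyanomethyl member, -0.17 e.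

Now the two alkene carbons, beginning with the one that bears the group. The charge on C9 at the transition state of the isopropoxy member, 0.27 e, is more positive than that at the transition state of the cyanomethyl member, 0.09 e. At its neighbour, the charge on C8 at the transition state of the isopropoxy member, -0.18 e, is more negative than that at the transition state of the cyanomethyl member, -0.12 e.

Does the barrier go along with the charge on C8 in this pair?

In this pair the lower barrier in electronic energy above the separated molecules at ωB97M-V/def2-TZVP//B3LYP-D3(BJ)/def2-SVP in the gas phase goes with the more negative charge on C8 at the transition state.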